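`N/[C:2](=[N:1]/[H])[CH:4]=O`

Notes to self on this fragmentation. Start with the drawing. C2 carries an amino group, is double-bonded to the nitrogen N1 and is singly bonded to C4. C4 is an aldehyde carbon, with its oxygen and its own hydrogen. N1 carries one hydrogen, H1.

The reaction as drawn: `N/[C:2](=[N:1]/[H])[CH:4]=O>>N[C:2]#[N:1].O=[CH2:4]`.

Read across the arrow. One molecule goes in and two come out. H1 leaves N1 and ends up on C4, so the new C4-H1 bond forms and N1-H1 breaks. C2-C4 breaks too, and that separates the two fragments. C2-N1 is drawn double on the left and triple on the right. That makes two bonds broken, one formed and one whose drawn order goes up. The reacting atoms N1, C2, C4 and H1 form a ring of four atoms at the transition state. The amino group and the oxygen on C4 stand outside that ring.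

What would one expect from the structures alone? The forecaster reasoned that a four-center step is costly, with the migrating hydrogen sitting between two atoms at a poor angle while a strong sigma bond to carbon breaks. The forecaster argued that the amino group on C2 and the carbonyl oxygen on C4 would give only partial relief. The barrier was expected to come from that balance. The forecaster judged the product pair less stable than the reactant, so the transition state should resemble the products and come late. The saddle should then show C2-C4 well stretched and H1 close to C4. The forecaster mistakenly thought the nitrogen-hydrogen bond weaker, though it is in fact stronger than C2-C4, and thought the path of H1 short. The forecaster expected the hydrogen transfer to lead, so C4-H1 should change before C2-C4. The carbon-carbon rupture would finish after the saddle as the aldehyde fragment departs. No intermediate and no second event were expected after the saddle, so the path should run in one stage.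

Now the calculation, and a convention for everything below: what follows is electronic energy at B3LYP-D3(BJ)/def2-SVP in the gas phase wherever nothing else is named, with each barrier counted from the minimum at the reactant end of the path. For reading the bonds, the charges are IAO charges and the bond orders are of Wiberg's kind, in the IAO basis.

Three distances carry the account: C4-H1, N1-H1 and C2-C4. Take them near the start of the stretch. At 3% of the stretch of the path in which the bonds change the electronic energy at B3LYP-D3(BJ)/def2-SVP in the gas phase is 36.5 kcal/mol above the minimum at the reactant end of the path, with C4-H1 at 1.67 Å (bond order 0.07), N1-H1 at 1.07 Å (0.83), C2-C4 at 1.52 Å (0.94).

Where does the summit sit? The transition state comes at 33% of the stretch of the path in which the bonds change. How high is it? The summit comes out as an 85.6 kcal/mol barrier in electronic energy above the minimum at the reactant end of the path at B3LYP-D3(BJ)/def2-SVP in the gas phase. Next to that stands an 89.8 kcal/mol barrier in electronic energy above the minimum at the reactant end of the path at ωB97M-V/def2-TZVP//B3LYP-D3(BJ)/def2-SVP in the gas phase. The height, then: the blind forecast of 58.0 kcal/mol for the barrier in electronic energy above the minimum at the reactant end of the path at B3LYP-D3(BJ)/def2-SVP in the gas phase was 27.6 kcal/mol too low.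

What do the three bonds look like at the summit? C4-H1 is further along than C2-C4 at the transition state, and at the transition state, N1-H1 is further along than C2-C4. The blind forecast that the transition state would be late does not hold: judged by how far the bond changes have come, the transition state is central.

Do the bonds change together or one after the other? Take the midpoint of each change. N1-H1 is half changed at 23% of the stretch of the path in which the bonds change, and C4-H1 is half changed at 26% of that stretch. C2-C4 is half changed at 53% of that stretch. Along the path N1-H1 changes before C2-C4. On the sequence, the blind forecast that C4-H1 would change before C2-C4 along the path holds: along the path C2-C4 lags behind C4-H1. The forecast that the path would run in one stage holds: the path runs in one stage.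

One more place to look is the far end of the stretch. The bonds to read there are C2-C4 and N1-H1. At 97% of the stretch of the path in which the bonds change the electronic energy at B3LYP-D3(BJ)/def2-SVP in the gas phase is 43.9 kcal/mol above the minimum at the reactant end of the path, with C4-H1 at 1.10 Å (bond order 0.90), N1-H1 at 2.20 Å (0.01), C2-C4 at 2.13 Å (0.14). At 97% of that stretch the path is not yet at its end: the energy there lies 22.8 kcal/mol above the minimum at the product end of the path. The calculation gives a reaction energy of 21.1 kcal/mol in electronic energy between the minima at the two ends of the path at B3LYP-D3(BJ)/def2-SVP in the gas phase.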